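Start with what is drawn. The ylide `[CH:7]#[N+:9][CH2-:5]` is bare: its two carbon ends, C7 and C5, carry only hydrogens, and N9 sits between them. The alkene `[CH2:4]=[CH:8]COC` has an unsubstituted methylene end, C4, while C8 carries the methoxymethyl group. In the product `COC[C@H:8]1[CH2:4][CH:7]=[N:9][CH2:5]1` the bonds C7-C4 and C5-C8 are new bonds, so a five-membered ring closes, C7-N9 drops from a triple to a double bond, and C4-C8 drops to a single bond.

From the structures alone, the forecaster reasoned that an ylide without any stabilising group would be a high-energy partner that needs little reshaping to react. It thought that the methoxymethyl group would hardly change the alkene. The forecaster judged that joining C5 to the substituted carbon C8 should cost something extra, yet it expected a low barrier overall. For the reaction energy, the forecaster argued that trading two pi bonds for two carbon-carbon single bonds and an imine should release a great deal of energy. It reasoned that losing the charge separation would add to that release.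

Now the convention: barriers are counted from the separated molecules; unless something else is named they are given in electronic energy, in the gas phase, at ωB97M-V/def2-TZVP//B3LYP-D3(BJ)/def2-SVP. For this saddle point the calculation gives a barrier in electronic energy above the separated molecules at ωB97M-V/def2-TZVP//B3LYP-D3(BJ)/def2-SVP in the gas phase that comes to 7.3 kcal/mol. On the height of the climb, the blind forecast of 9.0 kcal/mol for the barrier in electronic energy above the separated molecules at ωB97M-V/def2-TZVP//B3LYP-D3(BJ)/def2-SVP in the gas phase came out 1.7 kcal/mol too high, which counts as a hit. The blind forecast of -64.0 kcal/mol for the reaction energy in electronic energy between the separate, relaxed molecules of the two sides at ωB97M-V/def2-TZVP//B3LYP-D3(BJ)/def2-SVP in the gas phase came out 14.2 kcal/mol too high.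

That one saddle point can be quoted in several kinds of energy. With the vibrations counted in, going from electronic energy to electronic energy with zero-point energy at B3LYP-D3(BJ)/def2-SVP in the gas phase raises the barrier, counted from the separated molecules, by 1.7 kcal/mol. One rung on, going from electronic energy to enthalpy at B3LYP-D3(BJ)/def2-SVP in the gas phase moves the barrier, counted from the separated molecules, by 0.9 kcal/mol, which counts as about the same. The free energy of activation is the difference in free energy between the saddle point and the starting molecules, and it is the quantity that enters a rate. Here going from electronic energy to free energy (harmonic, 1 atm) at B3LYP-D3(BJ)/def2-SVP in the gas phase raises the barrier, counted from the separated molecules, by 13.5 kcal/mol. With the other treatment of the soft vibrations, going from electronic energy to free energy (low modes after Grimme, 1 atm) at B3LYP-D3(BJ)/def2-SVP in the gas phase raises the barrier, counted from the separated molecules, by 13.8 kcal/mol. At the other standard state the result is a barrier in free energy (harmonic, 1 M) above the separated molecules at ωB97M-V/def2-TZVP//B3LYP-D3(BJ)/def2-SVP in the gas phase that comes to 18.9 kcal/mol.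

Next, the same geometries with other methods: keeping the structures of the saddle point and of the minima on both sides as B3LYP-D3(BJ)/def2-SVP gave them, the barrier in electronic energy above the separated molecules in the gas phase is 4.0 kcal/mol at B3LYP-D3(BJ)/def2-SVP, 2.4 kcal/mol at B3LYP-D3(BJ)/6-31G(d), 3.0 kcal/mol at PBE0-D3(BJ)/def2-SVP, 8.2 kcal/mol at ωB97X-D/def2-TZVP and 7.3 kcal/mol at ωB97M-V/def2-TZVP.

The surroundings come at the end. For the polar medium, going from the gas phase to the SMD (solvation model based on density) continuum model of acetonitrile at B3LYP-D3(BJ)/def2-SVP, in electronic energy, raises the barrier, counted from the separated molecules, by 2.5 kcal/mol. For the other one, going from the gas phase to the SMD (solvation model based on density) continuum model of toluene at B3LYP-D3(BJ)/def2-SVP, in electronic energy, raises the barrier, counted from the separated molecules, by 1.1 kcal/mol.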